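`F/[CH:8]=[CH:5]/[CH:3]=[CH2:7].O=C1C=CC(=O)[CH:2]=[C:4]1Cl`

Let me look at what sits on the reacting atoms. I have four dienes and one quinone. The quinone is `O=C1C=CC(=O)[C:4](Cl)=[CH:2]1`. It reacts at the double bond between C2 and C4. C4 carries a chlorine. C2 carries a hydrogen. Each of the two is bonded to a carbonyl carbon. The diene chain runs C8, C5, C3, C7. C7 is a bare methylene end. C8 carries the group that varies.

Written out with labels, the fluoro case is `F/[CH:8]=[CH:5]/[CH:3]=[CH2:7].O=C1C=CC(=O)[CH:2]=[C:4]1Cl>>O=C1C=CC(=O)[C@H:2]2[C@@H:8](F)[CH:5]=[CH:3][CH2:7][C@@:4]12Cl`.

Now I commit to the bonds. C7-C4 forms. C8-C2 forms. The reacting atoms make a ring of six atoms at the transition state: C7, C3, C5, C8, C2 and C4. C3-C5 rises to a double bond. C7-C3 drops to a single bond. C5-C8 drops to a single bond. C4-C2 drops to a single bond. All four members share this.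

What differs is one group, and it stands directly on C8, a carbon that takes part in a new bond. I sort the dienes by the atom bonded to C8. Two carry a halogen there: the fluoro member, `C=C/C=C/F`, and the bromo member, `C=C/C=C/Br`. Two carry a carbon there: the methyl member, `C=C/C=C/C`, and the trifluoromethyl member, `C=C/C=C/C(F)(F)F`. That carbon bears three hydrogens in one and three fluorines in the other.

What would a reader of these drawings say? I set down what a blind forecaster expected, before any number. The forecaster reasoned that the quinone would be a strongly electron-poor partner, and it reasoned that the barrier would depend mainly on how rich the diene was. The forecaster expected that the methyl group would give the richest diene and the lowest barrier. The forecaster expected that the trifluoromethyl group would deplete the diene and give clearly the highest barrier. The forecaster thought that both halogens would fall in between. They would withdraw through the bond framework and donate through their lone pairs. The forecaster judged that fluorine would leave the diene somewhat depleted, because its tightly held lone pairs would be poorly matched to the diene. The forecaster expected that bromine would mix better with the diene, so the bromo member should react more easily than the fluoro member but less easily than the methyl member.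

I fix the ground before any energy: what follows is electronic energy at ωB97M-V/def2-TZVP on geometries from B3LYP-D3(BJ)/def2-SVP in the gas phase wherever nothing else is named, with each barrier counted from the separated molecules.

On the ordering of the four barriers, the blind forecast that the barriers would rise in the order the methyl member, the bromo member, the fluoro member and the trifluoromethyl member holds as far as the calculation tells them apart: in rising order of the barrier in electronic energy above the separated molecules at ωB97M-V/def2-TZVP//B3LYP-D3(BJ)/def2-SVP in the gas phase: the methyl member, 13.2 kcal/mol; the fluoro member, 15.6 kcal/mol, and the bromo member, 16.3 kcal/mol, about the same; the trifluoromethyl member, 17.9 kcal/mol.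

I note a range of 4.7 kcal/mol between the lowest and the highest value of the barrier in electronic energy above the separated molecules at ωB97M-V/def2-TZVP//B3LYP-D3(BJ)/def2-SVP in the gas phase in the series.

What else changes from member to member? I ask about one quantity at a time. First the reaction energies.

In rising order of the reaction energy in electronic energy between the separate, relaxed molecules of the two sides at ωB97M-V/def2-TZVP//B3LYP-D3(BJ)/def2-SVP in the gas phase: the fluoro member, -45.7 kcal/mol; the bromo member, -44.1 kcal/mol; the methyl member, -42.6 kcal/mol, and the trifluoromethyl member, -41.9 kcal/mol, about the same.

Does the reaction energy go along with the barrier here?

Among the four members, in two of the four pairs that differ in both, the lower barrier in electronic energy above the separated molecules at ωB97M-V/def2-TZVP//B3LYP-D3(BJ)/def2-SVP in the gas phase goes with the lower reaction energy between the separate, relaxed molecules of the two sides, in the other two with the higher: the two do not go one way together; in one further pair the barrier differs though the reaction energy does not.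

Charges and bond orders come next, on these terms: the bond orders are of Wiberg's kind, in the IAO basis and the charges are IAO charges, at B3LYP-D3(BJ)/def2-SVP.

Where on the path do the four saddle points stand? The transition state is early in all four members.

How far have the two new bonds come? C7-C4 has made 35% of its change in bond order at the transition state of the methyl member, and C8-C2 has made 37% of its change in bond order. At the transition state of the methyl member, C8-C2 and C7-C4 are about equally far along.

The two halogens come next. C8-C2 and C7-C4 are about equally far along at the transition state of the fluoro member, and C7-C4 and C8-C2 are about equally far along at the transition state of the bromo member.

The trifluoromethyl diene gets its own two figures. C8-C2 has made 41% of its change in bond order at the transition state of the trifluoromethyl member, and C7-C4 has made 33% of its change in bond order.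

Now I read the charges on the reacting carbons, starting at the bare diene end. The calculation sets a charge of -0.25 e on C7 at the transition state of the fluoro member beside a charge of -0.23 e on C7 at the transition state of the trifluoromethyl member. At the quinone carbon that bears the hydrogen I read a charge of -0.19 e on C2 at the transition state of the methyl member beside a charge of -0.17 e on C2 at the transition state of the trifluoromethyl member.

That leaves C8 itself, the carbon with the varied group.

In rising order of the charge on C8 at the transition state: the bromo member, -0.17 e, and the trifluoromethyl member, -0.15 e, about the same; the methyl member, -0.06 e; the fluoro member, 0.20 e.

Does the charge on C8 at the transition state go along with the barrier here?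

Among the four members, in three of the four pairs that differ in both, the lower barrier in electronic energy above the separated molecules at ωB97M-V/def2-TZVP//B3LYP-D3(BJ)/def2-SVP in the gas phase goes with the more positive charge on C8 at the transition state, in the other one with the more negative; in one further pair the barrier differs though that charge does not.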